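Draw the starting material and the product side by side and the job is plain: `C[C@@H:9]1[C:5](=O)[CH:3]=[C:1]1c1c(F)c(F)c(F)c(F)c1F>>C/[CH:9]=[C:1](/c1c(F)c(F)c(F)c(F)c1F)[CH:3]=[C:5]=O`. The ring as drawn has four atoms. C5 carries the carbonyl oxygen, C9 carries a methyl group and a hydrogen, and C3 and C1 share the ring double bond. C5-C9 breaks and the ring opens. C3-C1 drops to a single bond, C5-C3 rises to a double bond, and C1-C9 rises to a double bond, leaving an open chain with a ketene at one end. The one group that differs sits on C1. In the member above it is pentafluorophenyl, a benzene ring with five fluorines. In the other member, `C[C@@H:9]1[C:5](=O)[CH:3]=[C:1]1C1CCC1`, it is cyclobutyl, a saturated ring of four carbons. C1 is no end of the breaking bond, but it is bonded to C9, one of the two atoms that part company.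

Before any number, a forecaster looked at these structures. The forecaster reasoned that the electron pair of C5-C9 would drain toward the carbonyl as the bond stretches. It reasoned that C1 would pass through an electron-poor state on its way to the double bond with C9. A group on C1 that pushes density in should stabilise that state, and a group that pulls density away should work against it. The forecaster judged the cyclobutyl group a donor of density, and it judged the pentafluorophenyl group a strong withdrawer. It expected the cyclobutyl member to have the lower barrier. It expected a modest gap, with the group sitting on a carbon other than the end of the breaking bond and the carbonyl carbon.

Barriers are counted from the reactant at its lowest located minimum; unless something else is named they are given in electronic energy, in the gas phase, at ωB97M-V/def2-TZVP//B3LYP-D3(BJ)/def2-SVP. On the order of the two members, the blind forecast that the cyclobutyl member would have the lower barrier holds: the barrier in electronic energy above the reactant at its lowest located minimum at ωB97M-V/def2-TZVP//B3LYP-D3(BJ)/def2-SVP in the gas phase for the cyclobutyl member, 32.5 kcal/mol, is lower than that for the pentafluorophenyl member, 33.7 kcal/mol. The blind forecast of 2.0 kcal/mol for the gap by which the cyclobutyl member would lie below the other, both barriers taken in electronic energy above the reactant at its lowest located minimum at ωB97M-V/def2-TZVP//B3LYP-D3(BJ)/def2-SVP in the gas phase, came out 0.8 kcal/mol too large, which counts as a hit. Setting one group against the other on C1, the barrier in electronic energy above the reactant at its lowest located minimum at ωB97M-V/def2-TZVP//B3LYP-D3(BJ)/def2-SVP in the gas phase of the cyclobutyl member lies 1.2 kcal/mol below that of the pentafluorophenyl member.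

Now to the transition state of each member. By bond order is meant the Wiberg bond order in the IAO basis, at B3LYP-D3(BJ)/def2-SVP. The bond to ask about is the one that breaks, C5-C9. At the saddle point of each opening, the share of its change in bond order that C5-C9 has made at the transition state of the pentafluorophenyl member, 61%, and that at the transition state of the cyclobutyl member, 58%, are about the same. Placed along the path, the transition state of the pentafluorophenyl member is late, while the transition state of the cyclobutyl member is central.

The two open chains that come out are `C/C=C(\C=C=O)c1c(F)c(F)c(F)c(F)c1F` and `C/C=C(\C=C=O)C1CCC1`. For where the step ends, the reaction energy in electronic energy between the separate, relaxed molecules of the two sides at ωB97M-V/def2-TZVP//B3LYP-D3(BJ)/def2-SVP in the gas phase for the pentafluorophenyl member, 1.3 kcal/mol, and that for the cyclobutyl member, 1.4 kcal/mol, are about the same. Finally, for the two barriers once more, the barrier in electronic energy above the reactant at its lowest located minimum at B3LYP-D3(BJ)/def2-SVP in the gas phase for the pentafluorophenyl member, 30.7 kcal/mol, is higher than that for the cyclobutyl member, 29.5 kcal/mol.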